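`COC(=O)C[N+:2](=[CH2:7])[O-:8].O=C1OC[CH:6]=[CH:4]1>>COC(=O)C[N:2]1[CH2:7][C@H:6]2COC(=O)[C@H:4]2[O:8]1`

`CC[N+:2](=[CH2:7])[O-:8].O=C1OC[CH:6]=[CH:4]1>>CC[N:2]1[CH2:7][C@H:6]2COC(=O)[C@H:4]2[O:8]1`

The two reactions drawn here belong to one class: read from left to right, each is a 1,3-dipolar cycloaddition of a nitrone to an alkene.

Both members share the alkene partner, a lactone ring of five atoms in which C4 and C6 are joined by a double bond; C4 carries the ring carbonyl carbon, and C6 carries the ring methylene group, whose oxygen closes the lactone. Both also share the nitrone core: N2 bears a formal positive charge, is double-bonded to the methylene carbon C7 and is single-bonded to O8, which bears a formal negative charge. In the (methoxycarbonyl)methyl member and in the ethyl member alike, two bonds form, C7-C6 and O8-C4, and none breaks. C7-N2 drops to a single bond, and so does C6-C4. The one group that is changed stands on N2: the (methoxycarbonyl)methyl member carries there a methylene group bearing a methyl ester, the ethyl member an ethyl group. N2 forms no new bond itself; it lies next to C7 and O8, the two nitrone atoms that do. Each product is a fused bicycle: a ring of five atoms containing a nitrogen-oxygen single bond shares one carbon-carbon bond with the lactone ring, and the changed group stands on the ring nitrogen.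

The kind of energy and the level stay the same throughout: electronic energy, at B3LYP-D3(BJ)/def2-SVP; for either member a barrier is the height above the separated molecules; no structure is optimised anew in the solvent model: the geometries are the gas-phase ones; a gap is called only where it is larger than 1.0 kcal/mol.

The (methoxycarbonyl)methyl member comes to a barrier of 4.5 kcal/mol in the gas phase, the ethyl member to one of 7.9 kcal/mol, a gap of 3.4 kcal/mol with the (methoxycarbonyl)methyl member as the lower.

In a conductor-like polarizable continuum model of acetonitrile one finds a barrier of 7.1 kcal/mol for the (methoxycarbonyl)methyl member and of 8.7 kcal/mol for the ethyl member: the two lie 1.6 kcal/mol apart, and the (methoxycarbonyl)methyl member has the lower barrier.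

The change from the gas phase to the conductor-like model of acetonitrile moves the (methoxycarbonyl)methyl member's barrier by +2.6 kcal/mol and the ethyl member's by +0.8 kcal/mol; taken as the ethyl member's barrier less the (methoxycarbonyl)methyl member's, the gap is +3.4 kcal/mol in the gas phase and +1.6 kcal/mol in the conductor-like model of acetonitrile, a move of 1.8 kcal/mol.

Among 211 counted pairs that 286 reactions of the class form, barriers move by 3.0 kcal/mol in the median, gaps by 0.5 kcal/mol, each taken without its sign; in eight of ten pairs the gap moves by 1.0 kcal/mol at most; where the gap is called in the gas phase, in 136 pairs, the order holds in the conductor-like model of acetonitrile in 115, turns in 2 and is too close to call in 19; this pair is among those counted.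

With a further pair of the class in view, the gap in the gas phase stands for the gap in the conductor-like model of acetonitrile, give or take 1.0 kcal/mol in eight cases of ten; against a gap's 0.5 kcal/mol, a barrier's own median move is 3.0 kcal/mol: twice as much or more; these numbers leave aside how near the continuum model comes to the truth.

Worked on this pair: a move of 1.8 kcal/mol, beyond the allowance of 1.0 kcal/mol; the pair's order holds: the (methoxycarbonyl)methyl member has the lower barrier in the gas phase and in the conductor-like model of acetonitrile.

How often such an estimate holds was counted on some computed cases of the class; for further cases it may hold less often.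

Outside that comparison, on the same geometries, the more reliable ωB97M-V/def2-TZVP gives gas-phase barriers of 11.5 kcal/mol for the (methoxycarbonyl)methyl member and 13.7 kcal/mol for the ethyl member. In acetonitrile, by the same solvent shifts as above, they become 14.1 kcal/mol for the (methoxycarbonyl)methyl member and 14.5 kcal/mol for the ethyl member, so there the two barriers are too close to rank.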